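In `COC[C:6]#[N+:7][N-:4][C:2](OC)=[O:8]>>COC[c:6]1[n:7][n:4][c:2](OC)[o:8]1`, one bond has to be made, C6-O8, and none has to be broken outright; the other changes are shifts in drawn bond order. The reactant is a nitrile imine: C6 is triply bonded to N7, which carries a formal positive charge, and N7 is joined to N4, which carries a formal negative charge. N7 has two neighbours, C6 and N4, and no substituent of its own. C6 bears a methoxymethyl group, a methylene carbon carrying a methoxy group. N4 bears a methoxycarbonyl group, whose carbon is C2: this atom holds a methoxy group and is double-bonded to the carbonyl oxygen O8. The atoms C6, N7, N4, C2 and O8 form an open chain, and its two ends are unbonded in the reactant. O8 attacks C6, C6-O8 forms, and the chain closes. C6-N7, drawn triple, drops to a double bond; N4-C2 rises to a double bond; C2-O8 drops to a single bond. The product is an oxadiazole with no formal charges, and its new ring has five atoms. C6 now carries O8 as a ring neighbour, and O8 is bonded to both C6 and C2.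
A card (the numbers of one class's reactions, counted together) of this reaction's class rests on 31 reactions that we have computed ourselves; each is, as drawn, a ring closure of an N-acyl nitrile imine to a 1,3,4-oxadiazole; all of them start from a nitrile imine with a methoxycarbonyl group on the end nitrogen and a carbon group on the nitrile carbon. A barrier counts from the minimum at the reactant end of the path; all energies are electronic, at ωB97M-V/def2-TZVP//B3LYP-D3(BJ)/def2-SVP in the gas phase. On the card the middle eight tenths of the barriers run from 6.4 kcal/mol to 7.9 kcal/mol, around a median of 7.0 kcal/mol. Tried on its own members, each left out in turn, the median of the others misses the calculated barrier by 0.6 kcal/mol on the mean; 90% of these estimates lie within two kcal/mol. Estimated from the other members alone, this reaction's barrier is 7.0 kcal/mol. The calculation on this reaction itself puts the barrier at 6.4 kcal/mol. This reaction's barrier falls at the lower edge of the span of eight of ten of the card's barriers, within 0.1 kcal/mol of that end. The estimate is 0.6 kcal/mol too high; this miss is about as large as the card's mean error, 0.6 kcal/mol. At the saddle point, for C6-O8 the card's middle eight tenths run from 2.17 Å to 2.24 Å, the card's estimate is 2.23 Å, the calculated length 2.23 Å.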